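Which bonds change in `CC(=O)OC[N+:1]([BH-:6](C)C)=[C:8](C)C>>CC(=O)OC[N:1]([B:6](C)C)[CH:8](C)C`, how high is the barrier of this step, and what allowance belongs on a next step of its class?

H6-C8 has to be made and B6-H6 has to be broken. The step drawn here, read from left to right, is a hydride shift from boron to carbon in the Lewis adduct of a borane and an imine. The step starts from the Lewis adduct of the borane and the imine, and the B-N bond stays; the saddle point and the path are computed here for that adduct alone, in the gas phase.

The reactant `C[BH-:6](C)[N+:1](COC(C)=O)=[C:8](C)C` is one neutral molecule with two formal charges, plus on N1 and minus on B6. N1 is bonded to three atoms: to B6, to C8 by a double bond, and to the methylene carbon of an acetoxymethyl group. B6 has four bonds, to N1, to H6 and to two methyl groups. C8 bears two methyl groups and no hydrogen. B6 and C8 are both bonded to N1, so H6 passes between two neighbours of the same nitrogen. In the same step C8-N1 drops to a single bond. The product `C[B:6](C)[N:1](COC(C)=O)[CH:8](C)C` has the former H6 on C8, now a saturated carbon, and a three-bonded B6 that bears N1 and two methyl groups, with no formal charge left on either B6 or N1.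

Barriers from the reactant at its lowest located minimum, in electronic energy, in the gas phase, on geometries optimised at B3LYP-D3(BJ)/def2-SVP. At B3LYP/def2-SVP this step's barrier is 22.2 kcal/mol, at B3LYP-D3(BJ)/def2-SVP 22.7 kcal/mol: a move by +0.5 kcal/mol. The moves of 108 steps computed alike in its class have the median 0.0 kcal/mol; the middle eight tenths reach from -0.5 kcal/mol to +0.6 kcal/mol: this step lies inside that span. At 0.0 kcal/mol the class's median move adds little, so the allowance matters most; for a next step computed alike, put the B3LYP-D3(BJ)/def2-SVP barrier at the B3LYP/def2-SVP barrier plus the class's median, allowance 0.6 kcal/mol: no fewer than eight of ten counted steps lay within the allowance. Taken as it is, this step's barrier at B3LYP/def2-SVP misses the one at B3LYP-D3(BJ)/def2-SVP by 0.5 kcal/mol; adding the median gives 22.2 kcal/mol and leaves 0.5 kcal/mol: within the allowance. This step is itself among the 108 steps counted.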